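What sits on the reacting atoms? In `COC(=O)[N-:1][N+:6](C)=[CH2:7]` the anionic N1 carries a methyl carbamate group, the cationic N6 carries a methyl group, and C7 is a terminal methylene end. In `O=C[CH:5]=[CH2:4]` C4 is the terminal alkene carbon and C5 bears the aldehyde group. C7-C5 forms and N1-C4 forms, so a five-membered ring closes in `COC(=O)N1C[C@@H](C=O)CN1C`. The saddle point treated is the exo one, with the aldehyde s-trans.

What would one expect for the barrier? The forecaster reasoned that the carbamate spreads the negative charge of N1 into its carbonyl and should make that nitrogen a weaker nucleophile. It reasoned that the aldehyde pulls electron density from C4 and should make the alkene a good partner. The forecaster thought that the exo, s-trans arrangement should lie somewhat above the best approach.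

What would one expect for the reaction energy? The forecaster reasoned that two pi bonds are exchanged for two sigma bonds, which should release much energy. It expected the loss of the dipole's delocalisation to take some of that back.

Which convention applies to the energies? Throughout, the level is ωB97M-V/def2-TZVP//B3LYP-D3(BJ)/def2-SVP in the gas phase and the energies are given in electronic energy, unless something else is named; a barrier is counted from the separated molecules. The saddle point has a barrier in electronic energy above the separated molecules at ωB97M-V/def2-TZVP//B3LYP-D3(BJ)/def2-SVP in the gas phase that comes to 0.7 kcal/mol. The blind forecast of 12.0 kcal/mol for the barrier in electronic energy above the separated molecules at ωB97M-V/def2-TZVP//B3LYP-D3(BJ)/def2-SVP in the gas phase lies 11.3 kcal/mol over the calculated value. For the whole step the calculation finds a reaction energy of -49.5 kcal/mol in electronic energy between the separate, relaxed molecules of the two sides at ωB97M-V/def2-TZVP//B3LYP-D3(BJ)/def2-SVP in the gas phase. On that quantity, the blind forecast of -40.0 kcal/mol for the reaction energy in electronic energy between the separate, relaxed molecules of the two sides at ωB97M-V/def2-TZVP//B3LYP-D3(BJ)/def2-SVP in the gas phase lies 9.5 kcal/mol over the calculated value.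

What does the kind of energy do to this barrier? Zero-point energy is the vibrational energy that a molecule keeps even in its lowest vibrational state. With it included one obtains a barrier in electronic energy with zero-point energy above the separated molecules at ωB97M-V/def2-TZVP//B3LYP-D3(BJ)/def2-SVP in the gas phase that comes to 2.3 kcal/mol. The next kind is a barrier in enthalpy above the separated molecules at ωB97M-V/def2-TZVP//B3LYP-D3(BJ)/def2-SVP in the gas phase that comes to 1.7 kcal/mol. Then comes a barrier in free energy (harmonic, 1 atm) above the separated molecules at ωB97M-V/def2-TZVP//B3LYP-D3(BJ)/def2-SVP in the gas phase that comes to 15.1 kcal/mol. Treating the low modes differently leaves a barrier in free energy (low modes after Grimme, 1 atm) above the separated molecules at ωB97M-V/def2-TZVP//B3LYP-D3(BJ)/def2-SVP in the gas phase that comes to 15.3 kcal/mol. Changing the standard state as well leads to a barrier in free energy (low modes after Grimme, 1 M) above the separated molecules at ωB97M-V/def2-TZVP//B3LYP-D3(BJ)/def2-SVP in the gas phase that comes to 13.4 kcal/mol.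

From where is the count taken? There is a second starting point for the two molecules. The same saddle point then shows a barrier in electronic energy above the complex of the two partners at ωB97M-V/def2-TZVP//B3LYP-D3(BJ)/def2-SVP in the gas phase that comes to 6.9 kcal/mol. With low modes and standard state handled as above, the computed value is a barrier in free energy (low modes after Grimme, 1 M) above the complex of the two partners at ωB97M-V/def2-TZVP//B3LYP-D3(BJ)/def2-SVP in the gas phase that comes to 8.9 kcal/mol.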